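The reaction as drawn, `C/[N+:6]([O-:4])=[CH:1]/c1cccc(Cl)c1.N#C[C:7]#[C:9]C#N>>C[N:6]1[O:4][C:9](C#N)=[C:7](C#N)[C@@H:1]1c1cccc(Cl)c1`, places a hydrogen and a meta-chlorophenyl ring on C1, a methyl group on N6, and one cyano group on each of C7 and C9. As drawn, from left to right, this step is a 1,3-dipolar cycloaddition of a nitrone to an alkyne. The nitrone is a neutral molecule with separated formal charges: N6 carries the positive charge and is joined to C1 by a double bond and to O4 by a single bond, and O4 carries the negative charge. C1, N6 and O4 make up a chain of three atoms, with C1 and O4 as its two ends. On the aryl ring, chlorine stands meta to the ring carbon attached to C1. The alkyne is an unbranched chain of four carbons with a nitrogen at each end. C7 and C9 are its inner pair, joined by a triple bond, and each is attached to a cyano carbon. The two halves of the alkyne are identical as drawn, so the two ways of joining it to the nitrone give the same connectivity. Two bonds form, C1-C7 and O4-C9, and these link the ends of the three-atom chain to the alkyne carbons. C1-N6 drops to a single bond and C7-C9 drops to a double bond. N6-O4 is drawn as a single bond in reactant and product alike. The product contains a new five-membered ring of N6, O4, C9, C7 and C1 and carries no formal charges. Its ring double bond bears the two cyano groups, and C1 is a stereocentre, drawn with one configuration. Geometries from B3LYP-D3(BJ)/def2-SVP; on them electronic energies in the gas phase, barriers from the separated molecules. Between M06-2X/def2-TZVP and ωB97M-V/def2-TZVP this step's barrier moves by -2.2 kcal/mol: from 7.9 kcal/mol to 5.7 kcal/mol. That move has a median of -1.2 kcal/mol in its class (194 steps computed alike) and runs from -1.9 kcal/mol to -0.8 kcal/mol in eight of ten: this step lies under the lower end of that span. In eight of ten or more of these steps the class's median, added to the barrier at M06-2X/def2-TZVP, gave the barrier at ωB97M-V/def2-TZVP to within 0.7 kcal/mol: on a next step of the class computed alike allow for that much. This step's own sum, 6.7 kcal/mol, misses its barrier at ωB97M-V/def2-TZVP by 1.0 kcal/mol: more than the allowance; without the median added the miss is 2.2 kcal/mol; this step is itself among the 194 steps counted.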